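In `C[c:1]1nc[cH:5][n:9][n:2]1.CS[C:6]#[CH:7]>>CS[c:6]1[c:1](C)nc[cH:5][cH:7]1.[N:9]#[N:2]`, the bonds to be made are C1-C6 and C5-C7, and the bonds to be broken are C1-N2 and N9-C5.

As drawn, from left to right, this step is a Diels-Alder reaction of a triazine or pyridazine with an alkyne in which dinitrogen leaves in the same kinetic step. From the saddle point the path followed at this level leads down to the aromatic ring and dinitrogen and passes the bicyclic adduct's geometry without stopping at a minimum.

Which atoms of the triazine take part? The six-membered ring of `C[c:1]1nc[cH:5][n:9][n:2]1` holds three nitrogen atoms, and N2 and N9 are bonded to each other. C1 lies between N2 and the third ring nitrogen and carries a methyl group. C5 is bonded to N9 and carries a hydrogen. C1 and C5 stand opposite each other in the ring.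

Which atoms of the alkyne take part? In `[CH:7]#[C:6]SC`, C6 and C7 are the two ends of the triple bond. C6 carries a methylthio group, attached through sulfur, and C7 carries a hydrogen.

What is new in the products? `CS[c:6]1[cH:7][cH:5]cn[c:1]1C` is a pyridine, its six-membered ring built from C1, C6, C7, C5 and the remaining carbon and nitrogen of the triazine. The methyl group on C1 and the methylthio group on C6 now stand on neighbouring ring atoms, and C5 and C7 are neighbours with one hydrogen each. N2 and N9 make up `N#N`.

On geometries from B3LYP-D3(BJ)/def2-SVP throughout: electronic energies in the gas phase, with barriers from the separated molecules. 18.8 kcal/mol at B3LYP-D3(BJ)/def2-SVP, 23.0 kcal/mol at ωB97M-V/def2-TZVP: this step's barrier moves by +4.2 kcal/mol between the two. The median move among 296 steps of its class computed alike is +4.1 kcal/mol; between +3.0 kcal/mol and +6.4 kcal/mol fall eight of ten moves: this step lies inside that span. What carries over to a next step computed alike is the barrier at B3LYP-D3(BJ)/def2-SVP plus the class's median, with an allowance of 2.3 kcal/mol, as an estimate of the barrier at ωB97M-V/def2-TZVP: for eight of ten or more of the counted steps the allowance was enough. Left as it stands, this step's 18.8 kcal/mol at B3LYP-D3(BJ)/def2-SVP lies 4.2 kcal/mol from its barrier at ωB97M-V/def2-TZVP; adding the median gives 22.9 kcal/mol and leaves 0.1 kcal/mol: within the allowance. This step belongs to the 296 steps counted.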